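Bonds to keep straight in `Br[C:5]#[CH:1].Cl[B:9](Cl)[Cl:2]>>Cl[B:9](Cl)/[CH:1]=[C:5](/Br)[Cl:2]`: C1-B9 forms, C5-Cl2 forms, B9-Cl2 breaks. So Cl2 starts on B9 and ends on C5, while B9 lands on C1, the carbon that carries the hydrogen. C5 keeps its bromine, B9 keeps its other two chlorines, and C1-C5 is drawn triple on the left and double on the right. As drawn, from left to right, this step is a haloboration of an alkyne, boron and the halogen adding to one side over four centres.

Note to self: this is one saddle point with several honest numbers for its height. How high is it above the two separated molecules? What becomes of that height when the kind of energy, the method or the medium is swapped? And where does the step end up?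

Convention for these notes: the level is ωB97M-V/def2-TZVP//B3LYP-D3(BJ)/def2-SVP in the gas phase and the energies are given in electronic energy, unless something else is named; a barrier is counted from the separated molecules. As the baseline, the calculation has a barrier of 18.2 kcal/mol in electronic energy above the separated molecules at ωB97M-V/def2-TZVP//B3LYP-D3(BJ)/def2-SVP in the gas phase.

Now the ladder of energy kinds, starting from that bare electronic number. Zero-point energy is the next rung, and the saddle point sits at a barrier of 18.5 kcal/mol in electronic energy with zero-point energy above the separated molecules at ωB97M-V/def2-TZVP//B3LYP-D3(BJ)/def2-SVP in the gas phase. Enthalpy is the rung after that, with a barrier of 18.0 kcal/mol in enthalpy above the separated molecules at ωB97M-V/def2-TZVP//B3LYP-D3(BJ)/def2-SVP in the gas phase. The enthalpy of activation is the enthalpy difference, at constant pressure, between the transition state and the reactants. Free energy comes next, and here the step shows a barrier of 28.6 kcal/mol in free energy (harmonic, 1 atm) above the separated molecules at ωB97M-V/def2-TZVP//B3LYP-D3(BJ)/def2-SVP in the gas phase. Seen as a shift on the geometry's own method, going from electronic energy to free energy (harmonic, 1 atm) at B3LYP-D3(BJ)/def2-SVP in the gas phase raises the barrier, counted from the separated molecules, by 10.4 kcal/mol. Swapping the treatment of the low modes gives a barrier of 29.0 kcal/mol in free energy (low modes after Grimme, 1 atm) above the separated molecules at ωB97M-V/def2-TZVP//B3LYP-D3(BJ)/def2-SVP in the gas phase. Swapping the standard state on the harmonic numbers gives a barrier of 26.7 kcal/mol in free energy (harmonic, 1 M) above the separated molecules at ωB97M-V/def2-TZVP//B3LYP-D3(BJ)/def2-SVP in the gas phase. With both swaps the step shows a barrier of 27.1 kcal/mol in free energy (low modes after Grimme, 1 M) above the separated molecules at ωB97M-V/def2-TZVP//B3LYP-D3(BJ)/def2-SVP in the gas phase.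

Next, keep the structures and swap the method. Four methods on one set of geometries make a direct comparison: with the saddle point and the minima on both sides kept as optimised at B3LYP-D3(BJ)/def2-SVP, the barrier in electronic energy above the separated molecules in the gas phase comes to 13.3 kcal/mol at B3LYP-D3(BJ)/def2-SVP, 11.6 kcal/mol at B3LYP-D3(BJ)/6-31G(d), 17.0 kcal/mol at ωB97X-D/def2-SVP and 18.2 kcal/mol at ωB97M-V/def2-TZVP. Two of these entries also read as shifts. Set against B3LYP-D3(BJ)/def2-SVP, B3LYP-D3(BJ)/6-31G(d)//B3LYP-D3(BJ)/def2-SVP lowers the barrier, counted from the separated molecules, by 1.7 kcal/mol, both in electronic energy in the gas phase. The other one is this: set against B3LYP-D3(BJ)/def2-SVP, ωB97X-D/def2-SVP//B3LYP-D3(BJ)/def2-SVP raises the barrier, counted from the separated molecules, by 3.7 kcal/mol, both in electronic energy in the gas phase.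

The medium comes last, with two continuum models for each of two solvents. How does the barrier respond to each? For the first solvent, going from the gas phase to a conductor-like polarizable continuum model of toluene at B3LYP-D3(BJ)/def2-SVP, in electronic energy, lowers the barrier, counted from the separated molecules, by 2.9 kcal/mol. Its second model has this entry: going from the gas phase to the SMD (solvation model based on density) continuum model of toluene at B3LYP-D3(BJ)/def2-SVP, in electronic energy, lowers the barrier, counted from the separated molecules, by 2.7 kcal/mol. For the other solvent, going from the gas phase to a conductor-like polarizable continuum model of acetonitrile at B3LYP-D3(BJ)/def2-SVP, in electronic energy, lowers the barrier, counted from the separated molecules, by 5.6 kcal/mol. Its second model has this entry: going from the gas phase to the SMD (solvation model based on density) continuum model of acetonitrile at B3LYP-D3(BJ)/def2-SVP, in electronic energy, lowers the barrier, counted from the separated molecules, by 5.1 kcal/mol.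

That leaves the end of the path, where Cl2 sits on C5 and B9 on C1. The step has a reaction energy in electronic energy between the minima at the two ends of the path at ωB97M-V/def2-TZVP//B3LYP-D3(BJ)/def2-SVP in the gas phase that comes to -19.3 kcal/mol. The geometry's own method has a reaction energy in electronic energy between the minima at the two ends of the path at B3LYP-D3(BJ)/def2-SVP in the gas phase that comes to -21.5 kcal/mol.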